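`C[CH:3]([NH2:6])[CH2:4][C:1](=O)O`

The forecaster thought at once of a ring of four atoms. It reasoned that N6, C3, C4 and C1 would have to close up on one another in a single cyclic arrangement. I want to see that for myself before I go on.

The reactant is `C[CH:3]([NH2:6])[CH2:4][C:1](=O)O`. C3 carries a methyl group and the amino nitrogen N6. C4 is the methylene next to it. C1 is the carboxyl carbon, bonded to C4. The products are `C[CH:3]=[CH2:4]` and `O=[C:1](O)[NH2:6]`. So I list the changes. C1-N6 forms. C4-C1 breaks. C3-N6 breaks. C3-C4 rises to a double bond. Four atoms, four bonds, one ring. Good.

Now the forecaster's reasoning on the height. The forecaster argued that a cyclic fragmentation of this size should be disfavoured when it is neutral and even-handed. It thought that the lone pair on nitrogen could attack the carboxyl carbon and ease things somewhat. It reasoned that the methyl group would steady positive character on C3, and that the carboxyl oxygens would take up charge. Even so, two sigma bonds have to go, and the forecaster expected a barrier typical of such fragmentations of saturated molecules.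

Next, its geometry. The forecaster reasoned that attack of nitrogen on the carbonyl should be the easy part, and that the carbon-carbon bond should be the stiffest. It expected the carbon-nitrogen bond at C3 to be stretched beyond a normal single bond. It expected the carbon-carbon bond to the carboxyl group to be somewhat longer still. The forecaster judged that all three changes would be in progress and none complete, so it guessed a central transition state.

I turn to the saddle point itself. The calculation gives lengths of 1.53 Å for C1-N6 and 1.84 Å for C4-C1 and 2.06 Å for C3-N6 at the transition state. For anything beyond lengths I need a definition: by bond order is meant the Wiberg bond order in the IAO basis, by charge the IAO charge, at B3LYP-D3(BJ)/def2-SVP on the data set's geometries. With that fixed, the calculation gives C1-N6 with a bond order of 0.83 at the transition state and C3-C4 with a bond order of 1.27. For the two breaking bonds, the bond order of C4-C1 at the transition state, 0.54, is larger than that of C3-N6, 0.39. On how far each has come: C1-N6 has made 70% of its change in bond order at the transition state, and C4-C1 has made 44% of its change in bond order. For the other breaking bond, C3-N6 has made 62% of its change in bond order. Over the set, the three forming and breaking bonds have made 59% of their change in bond order on average. The calculation also gives a synchronicity of 0.88 at the transition state.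

Where does the charge sit in the ring? The calculation puts a charge of 0.56 e on C1 at the transition state and a charge of -0.48 e on N6. On the two carbons of the alkene it puts a charge of 0.06 e on C3 and a charge of -0.38 e on C4.

Now I need energies, and a convention for them: unless something else is named, an energy here is an electronic energy at B3LYP-D3/TZVP in the gas phase, and a barrier is counted from the reactant as the data set optimised it on its own. The energies are the RGD1 data set's own, at B3LYP-D3/TZVP; the set assigned the saddle point to this reaction with a trained classifier and reports no path followed from it at a DFT level; bond orders and charges are ours, at B3LYP-D3(BJ)/def2-SVP on the data set's geometries. The calculation gives a barrier of 63.7 kcal/mol in electronic energy at B3LYP-D3/TZVP in the gas phase (above the reactant as the data set optimised it on its own). For the two sides it gives a reaction energy of 16.5 kcal/mol in electronic energy at B3LYP-D3/TZVP in the gas phase (between the molecules of the two sides, each as the data set optimised it on its own). For the back reaction it gives a reverse barrier of 47.2 kcal/mol in electronic energy at B3LYP-D3/TZVP in the gas phase (above the separate products, each as the data set optimised it on its own).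

I go through the guesses one at a time. On the height: the blind forecast of 58.0 kcal/mol for the barrier in electronic energy at B3LYP-D3/TZVP in the gas phase (above the reactant as the data set optimised it on its own) came out 5.7 kcal/mol too low. On the carbon-carbon bond: the blind forecast of 2.15 Å for C4-C1 at the transition state came out 0.31 Å too long. On the carbon-nitrogen bond at C3: the forecast of 2.05 Å for C3-N6 came out 0.01 Å too short, which counts as a hit. On the look of the saddle point: the blind forecast that the transition state would be central holds: the saddle point is central.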